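Which way round does `CC(C)=[N+]=[N-]` add across the double bond of `C=C(C)S(C)(=O)=O`?

The labels fix the choice. In `C[C:2](C)=[N+:3]=[N-:6]` the chain C2, N3, N6 has a carbon bearing two methyl groups at one end and a terminal nitrogen at the other. In `CS(=O)(=O)[C:9](C)=[CH2:1]` the double bond joins C9, which bears a methyl group and the methylsulfonyl group, to the methylene end C1. Each end of the chain can bond to either end of the double bond, and either pairing closes a five-membered ring. On the path named substituted carbon at carbon, C2-C9 and N6-C1 form, as in `C[C:2](C)=[N+:3]=[N-:6].CS(=O)(=O)[C:9](C)=[CH2:1]>>CS(=O)(=O)[C@:9]1(C)[C:2](C)(C)[N:3]=[N:6][CH2:1]1`. On the path named substituted carbon at nitrogen, C2-C1 and N6-C9 form, as in `C[C:2](C)=[N+:3]=[N-:6].CS(=O)(=O)[C:9](C)=[CH2:1]>>CS(=O)(=O)[C@:9]1(C)[N:6]=[N:3][C:2](C)(C)[CH2:1]1`. In both, C2-N3 drops to a single bond and the bond between C9 and C1 drops to a single bond. The two products differ in their ring order. In `C[C:2]1(C)[N:3]=[N:6][CH2:1][C@:9]1(C)S(C)(=O)=O` the carbons C9 and C2 are ring neighbours, and C1 links C9 to N6. In `C[C:2]1(C)[CH2:1][C@:9](C)(S(C)(=O)=O)[N:6]=[N:3]1` the methylene carbon C1 stands between C2 and C9, and C9 is bonded to N6.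

Three questions are open. What do the two saddle points look like? How high does each stand above the common zero? And what separates them?

Take the geometry of the two saddle points, where the reacting atoms form a ring of five atoms on each path. By bond order is meant the Wiberg bond order in the IAO basis, by charge the IAO charge, at B3LYP-D3(BJ)/def2-SVP. Along the substituted carbon at carbon path, the optimised structure has C2-C9 at 2.37 Å and N6-C1 at 2.07 Å at the transition state of the substituted carbon at carbon path. Along the substituted carbon at nitrogen path, the optimised structure has C2-C1 at 2.23 Å and N6-C9 at 2.38 Å at the transition state of the substituted carbon at nitrogen path. In the calculation, the transition state is early in both paths.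

Now the heights. Unless something else is named, an energy here is an electronic energy at ωB97M-V/def2-TZVP on geometries from B3LYP-D3(BJ)/def2-SVP in the gas phase, and a barrier is counted from the separated molecules. For this pair, from the substituted carbon at carbon path to the substituted carbon at nitrogen path the barrier in electronic energy above the separated molecules at ωB97M-V/def2-TZVP//B3LYP-D3(BJ)/def2-SVP in the gas phase goes down by 1.2 kcal/mol, from 7.0 kcal/mol to 5.8 kcal/mol. At ωB97M-V/def2-TZVP, the substituted carbon at nitrogen path is favoured over the substituted carbon at carbon path, of the paths computed. A minority of the levels tried name the other path. The level of the geometries offers its own comparison: the barrier in electronic energy above the separated molecules at B3LYP-D3(BJ)/def2-SVP in the gas phase on the substituted carbon at carbon path, 0.8 kcal/mol, and that on the substituted carbon at nitrogen path, 1.3 kcal/mol, are about the same.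

The two sides of the reaction can be compared as well, and for the products the calculation finds that the reaction energy in electronic energy between the separate, relaxed molecules of the two sides at ωB97M-V/def2-TZVP//B3LYP-D3(BJ)/def2-SVP in the gas phase on the substituted carbon at carbon path, -40.6 kcal/mol, is higher than that on the substituted carbon at nitrogen path, -46.3 kcal/mol.

How do the two saddle points compare in charge, atom by atom? At the carbon of the chain, the charge on C2 at the transition state of the substituted carbon at carbon path, 0.06 e, and that at the transition state of the substituted carbon at nitrogen path, 0.05 e, are about the same. The two carbons of the former double bond carry -0.27 e on C9 at the transition state of the substituted carbon at carbon path and -0.28 e on C1. On the other path they carry -0.24 e on C9 at the transition state of the substituted carbon at nitrogen path and -0.29 e on C1. At the terminal nitrogen of the chain, the charge on N6 at the transition state of the substituted carbon at carbon path, -0.09 e, is more positive than that at the transition state of the substituted carbon at nitrogen path, -0.13 e.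

Does the charge on N6 at the transition state go along with the barrier here?

In this pair the lower barrier in electronic energy above the separated molecules at ωB97M-V/def2-TZVP//B3LYP-D3(BJ)/def2-SVP in the gas phase goes with the more negative charge on N6 at the transition state.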